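Trust only what is drawn. The step is `Clc1ccccc1[N:2]=[N+:6]=[N-:4].O=C(C(F)(F)F)[CH:3]=[CH2:8]>>O=C(C(F)(F)F)[C@@H:3]1[N:4]=[N:6][N:2](c2ccccc2Cl)[CH2:8]1`. On the azide, N2 carries the benzene ring, and the ring carbon next to the one bonded to N2 carries the chlorine. N6 stands between N2 and N4, and N4 is the terminal nitrogen, with no group on it. On the alkene, C3 carries one hydrogen and the carbonyl group, whose carbon in turn carries the trifluoromethyl group. C8 is a methylene end, with two hydrogens and no other group.

The step drawn here, read from left to right, is a 1,3-dipolar cycloaddition of an azide to an alkene.

Two bonds form, N2-C8 and N4-C3, and each joins an end of the azide to an end of the alkene. The product as drawn holds a ring of five atoms: C3, N4, N6, N2 and C8. C8-C3 drops to a single bond, and so does N2-N6. The carbonyl group stays on C3 and the chlorine stays on its ring in the drawing, so neither stands among the bonds that change.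

A drawing holds no energies, so the calculation has to be asked, and its terms need pinning down. Unless something else is named, an energy here is an electronic energy at B3LYP-D3(BJ)/def2-SVP in the gas phase and a barrier is counted from the complex of the two partners. Bond orders are Wiberg bond orders in the IAO basis and charges are IAO charges.

Where does the transition state lie? The transition state lies at 46% of the stretch of the path in which the bonds change. How far apart are N2 and C8 at that point, and N4 and C3? At 46% of the stretch of the path in which the bonds change, the electronic energy at B3LYP-D3(BJ)/def2-SVP in the gas phase is 14.0 kcal/mol above the complex of the two partners, with N2-C8 at 1.98 Å (bond order 0.43), N4-C3 at 2.27 Å (0.29).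

How high is the barrier, then? The calculation finds a barrier that comes to 14.0 kcal/mol above the complex of the two partners, in electronic energy at B3LYP-D3(BJ)/def2-SVP in the gas phase. Beside it stands a barrier that comes to 16.3 kcal/mol above the complex of the two partners, in electronic energy at ωB97M-V/def2-TZVP//B3LYP-D3(BJ)/def2-SVP in the gas phase.

Does a place on the path say how far the bonds have come? Judged by how far the bond changes have come at the transition state, 38% on average (under 40% early, over 60% late), the transition state is early; the per cent of the stretch says where it lies on the way, which is another measure. In the optimised transition state, the five reacting atoms form a ring, and the carbonyl group on C3 is s-cis, its oxygen on the same side of its bond to C3 as the double bond C8-C3. The path has a single stage.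

What do N2-C8 and N4-C3 show near the close of the stretch? At 99% of the stretch of the path in which the bonds change, the electronic energy at B3LYP-D3(BJ)/def2-SVP in the gas phase is 10.6 kcal/mol below the complex of the two partners, with N2-C8 at 1.50 Å (bond order 0.93), N4-C3 at 1.63 Å (0.87). From the point at 99% of that stretch the energy has 4.5 kcal/mol yet to fall to the minimum at the product end of the path. The path as a whole has a reaction energy that comes to -15.1 kcal/mol between the minima at the two ends of the path, in electronic energy at B3LYP-D3(BJ)/def2-SVP in the gas phase.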